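`C[N@@+:5](c1ccccc1)([CH2:6][C:2]#[CH:4])[O-:8]>>C[N:5](c1ccccc1)[O:8][CH:4]=[C:2]=[CH2:6]`

`C[N@@+:5](c1ccccc1Cl)([CH2:6][C:2]#[CH:4])[O-:8]>>C[N:5](c1ccccc1Cl)[O:8][CH:4]=[C:2]=[CH2:6]`

As drawn, from left to right, either reaction is a [2,3] shift of propargylamine N-oxides to O-allenyl hydroxylamines.

The single change between the two structures is one chlorine atom: the phenyl member has an unsubstituted phenyl ring on N5, and the 2-chlorophenyl member carries chlorine on the ring carbon next to the one bonded to N5. Each reactant is an amine oxide. N5 bears a formal positive charge and four groups: a methyl group, the aryl ring, the oxygen O8 with a formal negative charge, and a propargyl chain. That chain runs from the methylene carbon C6 through the alkyne carbon C2 to the terminal carbon C4, which carries a hydrogen. In both reactions, the new bond C4-O8 forms and C6-N5 breaks. C2-C6 rises to a double bond, and the triple bond C4-C2 drops to a double bond. The aryl ring stays on N5, an atom that loses a bond, and the chlorine stands further off, on a ring carbon that is itself no reacting atom. Each product is an allene joined through oxygen to nitrogen: neutral N5 bears the methyl group, the aryl ring and O8, O8 is bonded to C4, and C6 is a terminal methylene group.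

For either member a barrier is the height above the reactant at its lowest located minimum; the barriers are given in electronic energy, in the gas phase; the geometries come from B3LYP-D3(BJ)/def2-SVP for both levels; at 1.0 kcal/mol or less a gap counts as too close to call.

The phenyl member's barrier stands at 23.8 kcal/mol and the 2-chlorophenyl member's at 22.6 kcal/mol at M06-2X/def2-TZVP, a gap of 1.2 kcal/mol with the 2-chlorophenyl member as the lower.

For the phenyl member the barrier at ωB97M-V/def2-TZVP is 22.6 kcal/mol, for the 2-chlorophenyl member it is 21.8 kcal/mol; the gap, 0.8 kcal/mol, is too close to call.

Set against M06-2X/def2-TZVP, ωB97M-V/def2-TZVP moves the phenyl member's barrier by -1.2 kcal/mol and the 2-chlorophenyl member's by -0.8 kcal/mol; taken as the 2-chlorophenyl member's barrier less the phenyl member's, the gap is -1.2 kcal/mol at M06-2X/def2-TZVP and -0.8 kcal/mol at ωB97M-V/def2-TZVP, a move of 0.4 kcal/mol.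

Over 46 counted pairs, made of 36 reactions of this class, by size, the median move is 1.4 kcal/mol for a barrier and 0.2 kcal/mol for a gap, and eight gaps of ten move by 0.3 kcal/mol or less; where the gap is called at M06-2X/def2-TZVP, in 22 pairs, the order holds at ωB97M-V/def2-TZVP in 18, turns in none and is too close to call in 4; the class's count takes in this pair too.

Should a further pair of this class come up, what the gap is at M06-2X/def2-TZVP serves as the estimate at ωB97M-V/def2-TZVP, and eight of ten stay within 0.3 kcal/mol of that; the barriers themselves move at least twice as far: 1.4 kcal/mol in the median against 0.2 kcal/mol; none of these numbers says how accurate either level is.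

Worked on this pair: a move of 0.4 kcal/mol, beyond the allowance of 0.3 kcal/mol; the pair's order, called at M06-2X/def2-TZVP, comes too close to call at ωB97M-V/def2-TZVP.

How often such an estimate holds was counted on some computed cases of the class; for further cases it may hold less often.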